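`CCOC(=O)C#Cc1c(C(=O)OCC)nnn1[C@@H]1O[C@H](COC)[C@@H](OC)[C@@H:8]1OC.O=C1c2ccccc2C(=O)[N:3]1[O:2]`

Which atom stands nearer H8 in the transition structure, C8 or O2, and what does the step cost? The step as drawn: `CCOC(=O)C#Cc1c(C(=O)OCC)nnn1[C@@H]1O[C@H](COC)[C@@H](OC)[C@@H:8]1OC.O=C1c2ccccc2C(=O)[N:3]1[O:2]>>CCOC(=O)C#Cc1c(C(=O)OCC)nnn1[C@@H]1O[C@H](COC)[C@@H](OC)[C:8]1OC.O=C1c2ccccc2C(=O)[N:3]1[OH:2]`. In kind, the step is a hydrogen atom transfer to the phthalimide N-oxyl radical. The bonds to watch: C8-H8 breaks and H8-O2 forms.

The substrate has a five-membered ring with one ring oxygen, and a second five-membered ring, of two carbons and three nitrogens, hangs on it. C8 belongs to the oxygen ring and bears a methoxy group; the ring carbon next to it bears the nitrogen ring. That nitrogen ring carries an ethyl ester group and an alkyne capped by a second ethyl ester group. The phthalimide oxyl has a five-membered imide ring fused to a benzene ring. N3 stands between the two carbonyl groups, and O2 is bonded to N3.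

How far does H8 stand from each of its two neighbours at the transition state? The substrate has C8-H8 of length 1.10 Å at the start of the path, and the transition state shows lengths of 1.23 Å for H8-O2 and 1.32 Å for C8-H8 in the transition state. The product side has H8-O2 of length 0.98 Å at the product end of the path.

And N3-O2, drawn as a single bond on both sides: what are its lengths? The calculation finds N3-O2 of length 1.25 Å at the path's start, an N3-O2 distance of 1.32 Å at the saddle and an N3-O2 distance of 1.36 Å at the end of the path.

Now the cost. For the energies, gas-phase free energy (1 atm, 298 K, Grimme's treatment of low modes) is meant, measured from the two partners' complex. Behind the geometries and energies stands a neural network potential named OrbMol v2. The potential was built to copy ωB97M-V/def2-TZVPD. A small network taught on like steps at the potential's target DFT level adjusted the electronic energies and left the geometries unchanged. This step has an activation barrier of 18.6 kcal/mol. And where does the step finish? It closes with a 6.8 kcal/mol reaction energy between the minima at either end, where the products lie together as one complex. The barrier counts from a single conformer and arrangement of the partners, and a lower one is not ruled out. A hydrogen bond that is not drawn joins the former H8 to a bridging oxygen (two bonds from C8) at the end. Thermal terms were taken from the uncorrected potential.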